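`CCO[C:6](/[CH:5]=[N:4]/C)=[CH:3]/[O:7][SiH:9](C)C`

Start with what sits on the reacting atoms. O7 carries a silicon, Si9, and that silicon bears one hydrogen and two methyl groups. N4 carries a methyl group and is doubly bonded to C5. C6 bears an ethoxy group, and C3 and C5 each bear one hydrogen. The whole step as drawn is `CCO[C:6](/[CH:5]=[N:4]/C)=[CH:3]/[O:7][SiH:9](C)C>>CCO/[C:6](=[CH:5]/[N:4](C)[SiH:9](C)C)[CH:3]=[O:7]`. As drawn, from left to right, this step is a 1,5-shift of a silyl group from oxygen to nitrogen.

The reactant `CCO[C:6](/[CH:5]=[N:4]/C)=[CH:3]/[O:7][SiH:9](C)C` is a silyl enol ether and an imine in one molecule. Reading from oxygen to nitrogen, the chain runs O7, C3, C6, C5, N4. It has a double bond between C3 and C6, a double bond between C5 and N4, and a single bond between C5 and C6. The silicon stands at the oxygen end of this chain, and the nitrogen end carries the methyl group and no silicon. One bond forms and one breaks: N4-Si9 forms, and O7-Si9 breaks. The silicon keeps its hydrogen and its two methyl groups as it changes partner. The double bonds along the chain shift by one place. C3-O7 rises to a double bond, and C6-C3 drops to a single bond. C5-C6 rises to a double bond, and N4-C5 drops to a single bond. The ethoxy group stays on C6 throughout. What is new in the product `CCO/[C:6]([CH:3]=[O:7])=[CH:5]/[N:4](C)[SiH:9](C)C` is an aldehyde at C3 and an enamine nitrogen, N4, which bears both the methyl group and the silyl group.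

Both barriers are electronic energies in the gas phase, counted from the reactant at its lowest located minimum, on geometries from B3LYP-D3(BJ)/def2-SVP. At B3LYP/def2-SVP this step's barrier is 9.6 kcal/mol, at B3LYP-D3(BJ)/def2-SVP 4.8 kcal/mol: a move by -4.8 kcal/mol. Its class, 49 steps computed alike, has a median of -1.6 kcal/mol for that change, with eight of ten from -4.8 kcal/mol to -0.8 kcal/mol: this step lies at the lower edge of that span. A next step of this class computed alike: its barrier at B3LYP/def2-SVP plus the class's median, give or take 3.2 kcal/mol, is what to expect at B3LYP-D3(BJ)/def2-SVP: it held in eight of ten or more of these steps. For this step too the sum came within the allowance: 8.0 kcal/mol, 3.2 kcal/mol from its barrier at B3LYP-D3(BJ)/def2-SVP; without the median added the miss is 4.8 kcal/mol; this step is itself among the 49 steps counted.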